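`CO[C:3]1=[C:5](C)[CH2:4][S:1](=O)(=O)[CH2:8]1>>CO[C:3]([C:5](C)=[CH2:4])=[CH2:8].O=[S:1]=O`

`COc1ccc([C:3]2=[C:5](C)[CH2:4][S:1](=O)(=O)[CH2:8]2)cc1>>COc1ccc([C:3]([C:5](C)=[CH2:4])=[CH2:8])cc1.O=[S:1]=O`

The two reactions drawn here belong to one class: read from left to right, each is a cheletropic loss of sulfur dioxide from a 3-sulfolene to a diene.

The single change between the two structures is the group on C3: the methoxy member carries a methoxy group there, bonded through its oxygen, and the 4-methoxyphenyl member carries a benzene ring, bonded through a ring carbon, with a methoxy group para to that carbon. Everything else in the drawings is shared. Each reactant is a five-membered ring of four carbons and one sulfur. Round the ring: S1 carries two oxo oxygens and is bonded to the methylene carbons C4 and C8; C4 is bonded to C5, C8 to C3, and C3 and C5 are joined by the ring's double bond. C5 carries a methyl group in both members.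

In both reactions two bonds break, C4-S1 and C8-S1, no new bond forms, and the ring opens. C5-C3 drops to a single bond; C4-C5 and C3-C8 each rise to a double bond. No bond forms or breaks at C3, the atom with the varied group. C3 stands in C5-C3 and C3-C8, and it is directly bonded to C8, one of the two carbons that part from S1. The products are sulfur dioxide, which holds S1 and its two oxygens, and an open-chain diene with methylene ends at C4 and C8, the methyl group on C5 and the varied group on C3.

One set of geometries, from the gas phase, serves both media; the zero of both barriers is the reactant at its lowest located minimum; gaps of 1.0 kcal/mol or less are left uncalled; every barrier below is an electronic energy at B3LYP-D3(BJ)/def2-SVP.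

For the methoxy member the barrier in the gas phase is 17.9 kcal/mol, for the 4-methoxyphenyl member it is 20.7 kcal/mol; the methoxy member's is the lower by 2.8 kcal/mol.

In a conductor-like polarizable continuum model of acetonitrile, the methoxy member has a barrier of 18.1 kcal/mol and the 4-methoxyphenyl member one of 22.3 kcal/mol; the methoxy member's is the lower by 4.2 kcal/mol.

Going from the gas phase to the conductor-like model of acetonitrile, the barrier of the methoxy member moves by +0.2 kcal/mol, that of the 4-methoxyphenyl member by +1.6 kcal/mol; taken as the 4-methoxyphenyl member's barrier less the methoxy member's, the gap is +2.8 kcal/mol in the gas phase and +4.2 kcal/mol in the conductor-like model of acetonitrile, a move of 1.4 kcal/mol.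

Taking the counted pairs of the class together, 397 pairs of 293 reactions, by size, the median move is 0.9 kcal/mol for a barrier and 0.7 kcal/mol for a gap, and eight gaps of ten move by 1.5 kcal/mol or less; the order that is called in the gas phase, in 225 pairs, stands in the conductor-like model of acetonitrile in 173, is turned round in 1 and is too close to call in 51; this pair is among those counted.

Turning to a further pair of the class, carry the gap over from the gas phase to the conductor-like model of acetonitrile unchanged and allow 1.5 kcal/mol, which covers eight cases of ten; a single barrier moves further, though by less than twice as much: 0.9 kcal/mol in the median against 0.7 kcal/mol; these numbers leave aside how near the continuum model comes to the truth.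

The gap of this pair moves by 1.4 kcal/mol, which lies within the 1.5 kcal/mol of eight in ten; the order of the two holds, with the methoxy member the lower in the gas phase as in the conductor-like model of acetonitrile.

How often such an estimate holds was counted on some computed cases of the class; for further cases it may hold less often.

Outside that comparison, on the same geometries, the more reliable ωB97M-V/def2-TZVP gives gas-phase barriers of 31.4 kcal/mol for the methoxy member and 35.4 kcal/mol for the 4-methoxyphenyl member.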